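`C[C@:3]12[C@@H](C(F)(F)F)[C@H](C=O)[C@H:5]([CH:2]=[N:9]1)[N:1]=[N:4]2`

Look at what sits on the reacting atoms as drawn. C3 carries a methyl group and is bonded to N4 and N9, while C5 carries a hydrogen and is bonded to N1 and C2. The aldehyde group stands on the ring carbon next to C5, and the trifluoromethyl group stands on the ring carbon next to C3. The step as drawn runs `C[C@:3]12[C@@H](C(F)(F)F)[C@H](C=O)[C@H:5]([CH:2]=[N:9]1)[N:1]=[N:4]2>>C[C:3]1=[N:9][CH:2]=[CH:5][C@@H](C=O)[C@@H]1C(F)(F)F.[N:1]#[N:4]`. As drawn, from left to right, this step is a retro-Diels-Alder loss of dinitrogen from the bicyclic adduct of an azine and an alkene.

Which bonds have to change? C3-N4 breaks and N1-C5 breaks, so N1 and N4 leave as dinitrogen. C3-N9 rises to a double bond, C5-C2 rises to a double bond, N1-N4 rises to a triple bond, and C2-N9 drops to a single bond.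

What would you expect from these structures alone? The forecaster reasoned that forming dinitrogen would supply a large driving force. It thought the fragmentation should be easy. The forecaster argued that the aldehyde group could take up some developing electron density at C5 and help lower the barrier. The reaction energy was expected to be dominated by the stability of dinitrogen.

So how high is the climb? What follows is electronic energy at ωB97M-V/def2-TZVP on geometries from B3LYP-D3(BJ)/def2-SVP in the gas phase wherever nothing else is named, with each barrier counted from the reactant at its lowest located minimum. The calculation finds a 10.1 kcal/mol barrier in electronic energy above the reactant at its lowest located minimum at ωB97M-V/def2-TZVP//B3LYP-D3(BJ)/def2-SVP in the gas phase. On the height of that climb, the blind forecast of 17.0 kcal/mol for the barrier in electronic energy above the reactant at its lowest located minimum at ωB97M-V/def2-TZVP//B3LYP-D3(BJ)/def2-SVP in the gas phase came out 6.9 kcal/mol too high.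

Now take the energy terms one at a time. The next rung of the ladder is an 8.4 kcal/mol barrier in electronic energy with zero-point energy above the reactant at its lowest located minimum at ωB97M-V/def2-TZVP//B3LYP-D3(BJ)/def2-SVP in the gas phase. Above that rung you reach an 8.6 kcal/mol barrier in enthalpy above the reactant at its lowest located minimum at ωB97M-V/def2-TZVP//B3LYP-D3(BJ)/def2-SVP in the gas phase.

What is the free energy of activation? It is the height of the saddle point above the reactant on the scale that fixes the rate at a given temperature. Here you have an 8.2 kcal/mol barrier in free energy (harmonic, 1 atm) above the reactant at its lowest located minimum at ωB97M-V/def2-TZVP//B3LYP-D3(BJ)/def2-SVP in the gas phase. Change the treatment of the low modes and you have an 8.2 kcal/mol barrier in free energy (low modes after Grimme, 1 atm) above the reactant at its lowest located minimum at ωB97M-V/def2-TZVP//B3LYP-D3(BJ)/def2-SVP in the gas phase. Change the standard state instead and you have an 8.2 kcal/mol barrier in free energy (harmonic, 1 M) above the reactant at its lowest located minimum at ωB97M-V/def2-TZVP//B3LYP-D3(BJ)/def2-SVP in the gas phase. Make both changes and you have an 8.2 kcal/mol barrier in free energy (low modes after Grimme, 1 M) above the reactant at its lowest located minimum at ωB97M-V/def2-TZVP//B3LYP-D3(BJ)/def2-SVP in the gas phase.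

From where is all this counted? Every barrier so far starts from the reactant at its lowest located minimum. The path has its own reactant end, and that is a second starting point. There you meet a 9.7 kcal/mol barrier in electronic energy above the minimum at the reactant end of the path at ωB97M-V/def2-TZVP//B3LYP-D3(BJ)/def2-SVP in the gas phase.

Where does the step lead? Its end is a -37.1 kcal/mol reaction energy in electronic energy between the minima at the two ends of the path at ωB97M-V/def2-TZVP//B3LYP-D3(BJ)/def2-SVP in the gas phase. Beside that stands a -35.7 kcal/mol reaction energy in electronic energy between the minima at the two ends of the path at B3LYP-D3(BJ)/def2-SVP in the gas phase. A third figure is a -37.0 kcal/mol reaction energy in electronic energy between the separate, relaxed molecules of the two sides at ωB97M-V/def2-TZVP//B3LYP-D3(BJ)/def2-SVP in the gas phase. The blind forecast of -52.0 kcal/mol for the reaction energy in electronic energy between the separate, relaxed molecules of the two sides at ωB97M-V/def2-TZVP//B3LYP-D3(BJ)/def2-SVP in the gas phase came out 15.0 kcal/mol too low.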